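In `N[N:7](N[CH:2]=[O:4])[CH:9]=O>>N[N:7]1N[CH:2]1[O:4][CH:9]=O` the bonds to be made are N7-C2 and C9-O4, and the bond to be broken is N7-C9. What is called its class here: steps of two public data sets, computed anew, whose bonds form, break and change in order between the same elements and in the same pattern as this one's. The reactant is an open, neutral chain of three nitrogen atoms with two formyl groups on it. N7 stands in the middle of the chain and has three neighbours: the amino nitrogen at one end, the nitrogen at the other end, and the carbon C9 of one formyl group. The nitrogen at that other end carries one hydrogen and the second formyl group, whose carbon is C2 and whose oxygen is O4. C2 and C9 each bear one hydrogen, and each is drawn with a double bond to oxygen. The reactant holds no ring, and C2 and N7 are linked through the one nitrogen that stands between them. The amino group, that linking nitrogen, the hydrogens on C2 and C9 and the double bond to oxygen at C9 are all absent from the list of bonds that change. C2-O4 drops to a single bond. At the saddle point the reacting atoms N7, C2, O4 and C9 form a ring of four atoms. The product has a three-membered ring of N7, C2 and the linking nitrogen, closed by the new bond N7-C2. N7 now bears the amino group and two ring bonds. C2 bears its hydrogen, two ring bonds and O4, and O4 links C2 to C9, which forms a formate ester group.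

Counted from the minimum at the reactant end of the path: electronic energies, gas phase, geometries from B3LYP-D3(BJ)/def2-SVP throughout. This step's barrier is 71.3 kcal/mol at B3LYP/def2-SVP and 70.9 kcal/mol at B3LYP-D3(BJ)/def2-SVP: it moves by -0.4 kcal/mol. The 96 steps of its class computed alike show -0.3 kcal/mol in the median for that change, eight of ten between -1.0 kcal/mol and +0.2 kcal/mol: this step lies inside that span. A small median move, -0.3 kcal/mol: what counts on a next step of this class computed alike is the allowance, 0.7 kcal/mol around the barrier at B3LYP/def2-SVP with the median added: it held in eight of ten or more of these steps. For this step too the sum came within the allowance: 71.0 kcal/mol, 0.1 kcal/mol from its barrier at B3LYP-D3(BJ)/def2-SVP; with nothing added the two barriers lie 0.4 kcal/mol apart; this step is one of the 96 steps counted.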